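In `[CH:3]#[N+:2][CH2-:8].O=C(C1CC1)[CH:5]=[CH2:9]>>O=C(C1CC1)[C@@H:5]1[CH:3]=[N:2][CH2:8][CH2:9]1`, hydrogen alone sits on C3 and C8 of the left-hand molecule, one hydrogen on C3 and two on C8, and neither atom bears a carbon group. Between these two carbons stands N2, with a formal positive charge; C8 carries a formal negative charge, and C3 is joined to N2 by a triple bond. The other molecule, `[CH2:9]=[CH:5]C(=O)C1CC1`, is an alkene with an unsubstituted methylene end at C9. Its other alkene carbon, C5, bears one hydrogen and a carbonyl carbon. That carbonyl carbon carries the oxygen and a cyclopropyl group, which makes the molecule a ketone with its carbonyl group directly on the alkene. The cyclopropyl group is a three-membered ring of carbon atoms, and none of its bonds stands among those that change. The step drawn here, read from left to right, is a 1,3-dipolar cycloaddition of a nitrile ylide to an alkene. Two new bonds form in this step, C3-C5 and C8-C9. Each joins one carbon end of the ylide to one alkene carbon. C3, the end with one hydrogen, bonds to C5, the alkene carbon with the carbonyl substituent. C8, the end with two hydrogens and the formal negative charge, bonds to C9, the methylene end of the alkene. The alkene double bond C5-C9 drops to a single bond. No pair of atoms loses its connection in the drawn structures. The product `O=C(C1CC1)[C@@H:5]1[CH:3]=[N:2][CH2:8][CH2:9]1` holds a five-membered ring with one nitrogen atom. Going round that ring, the atoms are C5, C3, N2, C8 and C9. The triple bond of the ylide appears in the product as a double bond inside the ring, and the formal charges are gone: N2 is neutral, and C8 is an uncharged methylene group. C3 still has its one hydrogen, C8 and C9 have two each, and C5 has one. The carbonyl group and its cyclopropyl group stay on C5, which is bonded in the ring to C3 and C9. C5 now carries four different groups and is drawn with one defined configuration. Counted from the complex of the two partners, the energies are electronic, at B3LYP-D3(BJ)/def2-SVP in the gas phase; how far a bond has come is measured by the share made of its change in Wiberg bond order from end to end of the path. The step has a barrier of 4.7 kcal/mol and a reaction energy of -62.6 kcal/mol. The saddle point in numbers: C3-C5 2.54 Å (bond order 0.17) and C8-C9 2.38 Å (bond order 0.27). The 166 steps of its class, computed alike, have a median of 23% for how far the two forming bonds have come at the saddle point, and eight of ten lie between 17% and 27%; here it is 21% on the mean: this step lies inside that span. Up to a reaction energy of -61.9 kcal/mol, their median, these steps make up the more downhill half, with saddle points at a median of 22%; the other half at 24%: in this class the bonds have come less far at the saddle points of the more downhill steps; this step is of the more downhill half. Over 87 classes computed alike the classes' saddle points lie at a median of 27% in the most downhill third of the classes, by their median reaction energies (-107.9 kcal/mol to -31.5 kcal/mol), of 39% in the middle third and of 51% in the third at the uphill end (-9.5 kcal/mol to +39.7 kcal/mol); this step's class, at -61.9 kcal/mol, stands in the first third; for related steps textbooks know this direction, the more downhill the earlier the saddle point, as the Hammond postulate. For steps of this kind the more reliable ωB97M-V/def2-TZVP puts the reaction energy about 8 kcal/mol lower than B3LYP-D3(BJ)/def2-SVP does, which would make it about -71 kcal/mol for this step. At ωB97M-V/def2-TZVP the median reaction energy for this step's class would be about -70 kcal/mol in place of -61.9 kcal/mol.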